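The forecaster saw the structures and the bonds that change; it saw no number from the calculation. We put the same drawing on our board: `C(c1cc(cc(c1)C(F)(F)F)NC(=O)Nc1[c:4]([O-:7])cccn1)(F)(F)F.c1c([CH2:9][Br:6])ccc(F)c1>>c1c(C(F)(F)F)cc(NC(=O)Nc2[c:4]([O:7][CH2:9]c3ccc(F)cc3)cccn2)cc1C(F)(F)F.[Br-:6]`. In kind, the step is a displacement of halide from an alkyl halide by an aryloxide. On the drawing, O7 bears the formal negative charge and is bonded to the ring carbon C4 of a pyridine ring that also carries the urea nitrogen. C9 is the methylene carbon of the fluorobenzyl bromide, bonded to Br6 and to the fluorinated ring. Between the two sides of the arrow, O7-C9 forms and C9-Br6 breaks.

The forecaster judged the oxygen to be a nucleophile of no special strength, since its charge would be spread into the pyridine ring. The forecaster reasoned that the neighbouring urea hydrogen would stabilise that charge further, helped by the electron-poor bis(trifluoromethyl)phenyl group. It argued that attack would have to sacrifice part of this stabilisation, which would raise the barrier. On the other side, the forecaster expected an easily reached benzylic carbon, help from the ring at C9 and a good leaving group in bromide. It expected the step to be only moderately exothermic. The forecaster concluded with one figure for the barrier. It reasoned that a stabilised oxygen and a moderately exothermic step should give a fairly balanced transition state with both bonds stretched, and it guessed a length for each.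

Let us turn to the calculation and take one question at a time. Energies and coordinates are those of OrbMol v2, a neural network potential. Energies are gas-phase electronic energy, measured from the two partners' complex, save where noted.

How high is the step? We write down a 13.6 kcal/mol barrier; the blind guess of 12.0 kcal/mol for the barrier turned out 1.6 kcal/mol too low. The path started from a single initial conformer.

Next we want a measure of the bonds themselves. Wiberg bond orders and charges are from GFN2-xTB. On the board go an O7-C9 bond order of 0.28 in the transition state and a C9-Br6 bond order of 0.50. The ring carbon and its oxygen come with a C4-O7 bond order of 1.27.

What do the distances say? The departing bromide gives us C9-Br6 measuring 1.98 Å at the reactant end of the path and C9-Br6 measuring 2.45 Å at the saddle. The guess of 2.36 Å for C9-Br6 ended up 0.09 Å too short. For the new bond we have O7-C9 of length 1.44 Å at the product end and O7-C9 measuring 2.07 Å in the transition structure. The guess of 2.02 Å for O7-C9 ended up 0.05 Å too short. The potential was trained to match ωB97M-V with def2-TZVPD.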